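Two bonds have to be broken in `O=[C:9]1[CH2:8][C:3](c2cc(F)cc(F)c2)=[CH:5][CH2:1][O:7]1>>O=[C:9]=[O:7].Fc1cc(F)cc([C:3](=[CH2:8])[CH:5]=[CH2:1])c1`: C8-C9 and C1-O7, and no bond has to be made between atoms that are unconnected in the reactant. The reactant is a six-membered lactone, and its ring reads C9, C8, C3, C5, C1, O7 and back to C9. C9 is the carbonyl carbon, O7 the ring oxygen, C8 and C1 are methylene carbons, and C3 and C5 are the two ends of the ring double bond. C3 also carries the aryl ring, whose two fluorine atoms both stand meta to C3. Cutting the two bonds leaves two fragments. One holds C9, O7 and the carbonyl oxygen, and it leaves as carbon dioxide, `O=[C:9]=[O:7]`. For that fragment O7-C9 rises to a double bond. The other holds the chain C8, C3, C5, C1 with the aryl ring still on C3. In that chain C8-C3 rises to a double bond, C5-C1 rises to a double bond and C3-C5 drops to a single bond. The chain is then the diene `[CH2:1]=[CH:5][C:3](=[CH2:8])c1cc(F)cc(F)c1`, with methylene ends at C8 and C1 and the aryl ring on an inner carbon. Every one of the six ring bonds therefore changes: two break and four change their order. Drawn with curved arrows, the whole change is a closed loop of three electron pairs. The pair of C1-O7 moves into O7-C9, the pair of C8-C9 moves into C8-C3, and the pi pair of C3-C5 moves into C5-C1. No atom is left with a formal charge in this drawing, and the aryl ring and its fluorine atoms stay as they are throughout. The calculation treats all this as a single step, with one saddle point between the lactone and the two products. How high does that saddle point stand above the reactant?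

Energies are electronic, at B3LYP-D3(BJ)/def2-SVP; the barrier is counted from the minimum at the reactant end of the path; each number in a solvent rests on single points at the gas-phase geometries and is set against the gas phase; 0.5 kcal/mol or less counts as about the same. The calculation gives this step a barrier of 37.8 kcal/mol in the gas phase. With the conductor-like model, acetonitrile lowers the barrier by 2.0 kcal/mol; toluene lowers it by 1.0 kcal/mol. With SMD, acetonitrile lowers the barrier by 1.2 kcal/mol; toluene lowers it by 0.3 kcal/mol: the second counts as about the same as in the gas phase. For acetonitrile SMD leaves the barrier 0.8 kcal/mol above the conductor-like model's, the larger of the two gaps between the models. By charge is meant the IAO charge. The labelled atoms are the ring atoms C1, C3, C5, C8, C9 and O7, and the bonds that change at them are C8-C9 and C1-O7, which break, and C8-C3, C5-C1, O7-C9 and C3-C5, whose orders change as drawn. At the transition state the labelled atoms bear 0.28 e more charge, signs aside, than at the reactant end of the path. In every 100 steps computed alike whose labelled atoms bear over 0.10 e more charge, signs aside, at the transition state, acetonitrile in the conductor-like model lowers the barrier in 64, raises it in 16 and leaves it about the same in 20: this step belongs to the 64 with the lower barrier; in SMD acetonitrile lowers this step's barrier.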